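The forecaster could see the two drawn molecules, the product, the list of bonds that change, and the method to be used. It could see no energy, no length and no bond order.

What do the structures say? In the calculation's naming, partner A is `[CH2:8]=[NH+:1][O-:3]`, which bears N1, O3 and C8, and partner B is `C[N:2]=[C:5]=O`, which bears N2 and C5. The product `C[N:2]1[O:3][NH:1][CH2:8][C:5]1=O` is a ring of five atoms. To make it, C8-C5 forms and N2-O3 forms. C8 is the methylene end of partner A and O3 is its oxygen end, drawn with a negative formal charge. C5 is the central carbon of partner B, placed between N2 and the carbonyl oxygen, and N2 bears the methyl group.

Which contact would matter most? The forecaster mistook C8 for the nucleophilic end of its molecule; in a nitrone such as partner A, that end is the oxygen. It reasoned that C5 would be strongly electrophilic because it stands between two heteroatoms. The forecaster expected the approach of these two carbons to be the dominant interaction. The contact of O3 with N2 was expected to develop more slowly and to be weaker at the saddle point. The carbon-carbon distance was therefore expected to be that of a partly made bond, and the nitrogen-oxygen distance was expected to be still long.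

How high would the barrier be? The forecaster judged both molecules to be reactive, so it expected a moderate barrier. It thought that bending the cumulene out of line would add some cost.

Where on the path would the saddle point lie? The forecaster reasoned that the step should release energy, since two new single bonds and a five-membered ring are gained. It concluded that the transition state would be early.

Now to the geometry of the optimised saddle point, where the reacting atoms form a ring of five atoms. The carbon-carbon contact appears as C8-C5 at 1.72 Å at the transition state. The forecast of 2.05 Å for C8-C5 is 0.33 Å longer than the calculated value. For scale, the finished ring has C8-C5 at 1.53 Å at the product end of the path.

The other contact is found as N2-O3 at 2.28 Å at the transition state. On this distance, the forecast of 2.45 Å for N2-O3 is 0.17 Å longer than the calculated value. At the far end of the path stands N2-O3 at 1.44 Å at the product end of the path.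

What does the climb cost? One convention applies here: what follows is electronic energy at ωB97M-V/def2-TZVP on geometries from B3LYP-D3(BJ)/def2-SVP in the gas phase wherever nothing else is named, with each barrier counted from the separated molecules. The saddle point shows an electronic distortion energy of partner A of 21.3 kcal/mol at B3LYP-D3(BJ)/def2-SVP in the gas phase. Beside it stands an electronic distortion energy of partner B of 38.1 kcal/mol at B3LYP-D3(BJ)/def2-SVP in the gas phase. Set against these is an electronic interaction energy of -29.9 kcal/mol between the two distorted partners at the transition state at B3LYP-D3(BJ)/def2-SVP in the gas phase. The geometry level itself yields a barrier of 29.6 kcal/mol in electronic energy above the separated molecules at B3LYP-D3(BJ)/def2-SVP in the gas phase. The calculation then arrives at a barrier of 36.1 kcal/mol in electronic energy above the separated molecules at ωB97M-V/def2-TZVP//B3LYP-D3(BJ)/def2-SVP in the gas phase. The blind forecast of 18.0 kcal/mol for the barrier in electronic energy above the separated molecules at ωB97M-V/def2-TZVP//B3LYP-D3(BJ)/def2-SVP in the gas phase lies 18.1 kcal/mol under the calculated value.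

How far have the bonds come at that point? A word on terms: by bond order is meant the Wiberg bond order in the IAO basis, by charge the IAO charge, at B3LYP-D3(BJ)/def2-SVP. Of the two new bonds, C8-C5 has made 71% of its change in bond order at the transition state, and N2-O3 has made 27% of its change in bond order. Counted over both, on average the two forming bonds stand at 49% of their change in bond order. As to the place of the saddle point on the path, the blind forecast that the transition state would be early does not hold: this is a central transition state.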